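The step `C[NH:9][CH:6](C)[CH:5](N)C[CH:3]=[CH2:1]>>C/[N:9]=[CH:6]\C.N[CH:5]1C[CH:3]1[CH3:1]` has two bonds to make, C1-H9 and C5-C3, and two to break, H9-N9 and C5-C6. In the same step C6-N9 rises to a double bond and C3-C1 drops to a single bond. Reading the reactant `[CH2:1]=[CH:3]C[CH:5](N)[CH:6](C)[NH:9]C` atom by atom shows what this asks of it. N9 carries a methyl group and H9, and it is bonded to C6. C6 carries a methyl group and is bonded to C5, which carries an amino group. A methylene carbon links C5 to C3, and C3 is the inner carbon of the terminal double bond whose outer carbon is C1. H9 has to pass from N9 to C1, which ends as a methyl group on C3. C3 has to bond to C5, and with the methylene carbon between them these two atoms close a three-membered ring. One molecule thereby becomes two: the imine `C/[CH:6]=[N:9]\C`, built from N9 and C6, and the aminocyclopropane `CC1CC1N`.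

The saddle point of this step and the minima on both sides were optimised at B3LYP-D3(BJ)/def2-SVP in gas phase. At the saddle point the reacting atoms C1, H9, N9, C6, C5 and C3 form a ring of six atoms. B3LYP/def2-SVP and M06-2X/def2-TZVP enter as single points on those geometries. How high is the barrier of this step? How far does that number differ from level to level, and what becomes of the reaction energy?

What follows is electronic energy at B3LYP-D3(BJ)/def2-SVP in the gas phase wherever nothing else is named, with each barrier counted from the minimum at the reactant end of the path. The shifts come ahead of the heights. In the first case, set against B3LYP-D3(BJ)/def2-SVP, B3LYP/def2-SVP//B3LYP-D3(BJ)/def2-SVP moves the barrier, counted from the minimum at the reactant end of the path, by 0.2 kcal/mol, which counts as about the same, both in electronic energy in the gas phase. In the second, set against B3LYP-D3(BJ)/def2-SVP, M06-2X/def2-TZVP//B3LYP-D3(BJ)/def2-SVP raises the barrier, counted from the minimum at the reactant end of the path, by 9.1 kcal/mol, both in electronic energy in the gas phase.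

The heights themselves stand in the same order. On the geometries optimised at B3LYP-D3(BJ)/def2-SVP, the saddle point's and those of the minima on both sides, the barrier in electronic energy above the minimum at the reactant end of the path in the gas phase comes to 73.9 kcal/mol at B3LYP-D3(BJ)/def2-SVP, 74.0 kcal/mol at B3LYP/def2-SVP and 83.0 kcal/mol at M06-2X/def2-TZVP.

The reaction energy remains. The calculation gives a 16.6 kcal/mol reaction energy in electronic energy between the minima at the two ends of the path at B3LYP-D3(BJ)/def2-SVP in the gas phase. Next comes a 12.8 kcal/mol reaction energy in electronic energy between the minima at the two ends of the path at B3LYP/def2-SVP//B3LYP-D3(BJ)/def2-SVP in the gas phase, and then a 17.8 kcal/mol reaction energy in electronic energy between the minima at the two ends of the path at M06-2X/def2-TZVP//B3LYP-D3(BJ)/def2-SVP in the gas phase.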